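Which groups sit on the reacting atoms of `COC(=O)[C:7]#[N+:4][N-:3]C.C1COC([C:5]#[N:1])O1>>COC(=O)[c:7]1[n:4][n:3](C)[c:5](C2OCCO2)[n:1]1`? The first molecule, `COC(=O)[C:7]#[N+:4][N-:3]C`, carries an ester group on C7 and a methyl group on N3. The second, `C1COC([C:5]#[N:1])O1`, carries a dioxolane ring on C5, bound through the ring carbon that lies between the two oxygen atoms. N1, at the other end of its triple bond, bears no group. The step drawn here, read from left to right, is a 1,3-dipolar cycloaddition of a nitrile imine to a nitrile.

How is each reacting unit built? The three-atom unit is the chain C7, N4, N3. C7 is joined to N4 by a triple bond and N4 to N3 by a single bond, with a formal positive charge on N4 and a formal negative charge on N3. The two-atom unit is C5 and N1, joined by a triple bond.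

Which new bonds appear? Two bonds form. C7-N1 forms between the carbon with the ester group and the nitrile nitrogen. N3-C5 forms between the nitrogen with the methyl group and the nitrile carbon. At the saddle point the reacting atoms form a ring of five atoms.

What becomes of the bonds already there? C7-N4 and N1-C5 are triple as drawn, and neither stays triple. N4-N3 remains a bond between the two nitrogen atoms.

What is new in the product? It holds a triazole, a five-membered ring of three nitrogen atoms and two carbon atoms, and the formal charges are gone. N4 and N1 bear no group.

The geometries come from B3LYP-D3(BJ)/def2-SVP; the barriers, electronic energies in the gas phase, count from the separated molecules. Between B3LYP/def2-SVP and B3LYP-D3(BJ)/def2-SVP this step's barrier moves by -6.0 kcal/mol: from 8.5 kcal/mol to 2.5 kcal/mol. The 32 steps of its class computed alike show -5.5 kcal/mol in the median for that change, eight of ten between -6.8 kcal/mol and -4.6 kcal/mol: this step lies inside that span. A next step of this class computed alike: its barrier at B3LYP/def2-SVP plus the class's median, give or take 1.3 kcal/mol, is what to expect at B3LYP-D3(BJ)/def2-SVP: it held in eight of ten or more of these steps. For this step too the sum came within the allowance: 3.0 kcal/mol, 0.5 kcal/mol from its barrier at B3LYP-D3(BJ)/def2-SVP; without the median added the miss is 6.0 kcal/mol; this step is itself among the 32 steps counted.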